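`[Rh+2:6]<-1<-2<-3<-4(<-[cH-]5[cH]1[cH]4[cH]3[cH]52)([O:1]C(C(C)(C)C)=[O:2])<-[n:3]1c(-c2[cH:5]c3ccccc3s2)ccnc1[NH:4]c1ccc(cc1)CC(O)=O>>[Rh+2:6]<-1<-2<-3<-45(<-[n:3]6c(-c7sc8c([c:5]57)cccc8)ccnc6[NH:4]c5ccc(CC(=O)O)cc5)(<-[cH]5[cH]4[cH]1[cH-]3[cH]52)<-[O:1]=C(C(C)(C)C)[OH:2]` Begin at the far tail of the drawing, where a carboxylic acid sits on a methylene attached to a benzene ring. Opposite that methylene, the ring carries an amine nitrogen with its hydrogen H4, and this nitrogen joins a pyrimidine at the carbon between the ring nitrogens. N3 is the ring nitrogen that leads straight to Rh6. The carbon on the far side of N3 holds a benzothiophene through the position next to sulfur, and the neighbouring carbon of that thiophene ring is C5, carrying H5.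

Both geometries and energies come from OrbMol v2, a neural network potential. The ligands of Rh6 at the start include cyclopentadienyl and pivalate, and N3 joins them on the metal. The pivalate holds Rh6 through O1 and leaves O2 free. The complex is a cation with one charge, taken without a counterion. What happens here is a carbon-hydrogen cleavage at rhodium in which a bound carboxylate takes the hydrogen. As drawn, Rh6-C5 and H5-O2 form, and C5-H5 breaks. The end of the drawing closes a new ring through Rh6, N3, the pyrimidine carbon, the thiophene carbon and C5, and the acid stays on Rh6 through O1. Opening the carboxylate chelate comes before this step and is not in the barrier. The earlier and later steps of the cycle were not calculated.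

Does C5 already sit by the metal before the hydrogen moves? At the start C5 touches Rh6, though the drawing shows no bond. Rh6-C5 is 2.39 Å at the start, 2.17 Å at the transition state and 2.02 Å at the end. How far has H5 travelled at the saddle point, and along what line? At the start C5-H5 is 1.08 Å, at the saddle point 1.29 Å. At the transition state H5-O2 is 1.35 Å, at the end 0.98 Å. The angle C5-H5-O2 measures 172° at the saddle point. Does the pivalate let go of the metal as O2 takes the hydrogen? Rh6-O1 passes from 2.04 Å at the start to 2.07 Å at the saddle and to 2.13 Å at the end. At the transition state the angle O1-Rh6-C5 comes to 99°. Does the pyrimidine hold its place on Rh6 while the new ring forms? At the start Rh6-N3 is 2.09 Å, at the saddle point 2.10 Å, at the end 2.10 Å. The angle N3-Rh6-C5 is 78° in the transition structure and 78° at the end. Does H4 reach toward O1 along the way? At the saddle point the distance H4···O1 is 2.1 Å; it is 2.1 Å at the start and 2.5 Å at the end.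

Now the energies. OrbMol v2 was fitted to ωB97M-V/def2-TZVPD, and a small network trained at this level on like steps corrected its electronic energies. Zero-point energy is not part of the electronic energies, and a hydrogen moves in this step. Barriers count from the first minimum, in gas-phase electronic energy. The step takes a climb of 8.3 kcal/mol to the saddle point. The barrier rests on a single starting conformer. The step ends 8.7 kcal/mol below its start, and the end faces a barrier that comes to 17.0 kcal/mol for the way back.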